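On seeing `CC(C)/[CH:2]=[S+:3]/[O-:1].NC(=O)[CH:4]=[CH2:5]>>CC(C)[C@H:2]1[S:3][O:1][C@H:4](C(N)=O)[CH2:5]1` the forecaster thought of a three-atom dipole meeting the double bond of an alkene. As drawn, from left to right, this step is a 1,3-dipolar cycloaddition of a sulfine (a thiocarbonyl oxide) to an alkene. Partner A is `CC(C)/[CH:2]=[S+:3]/[O-:1]`, which bears O1, C2 and S3, and partner B is `[CH2:5]=[CH:4]C(N)=O`, which bears C4 and C5.

In partner A, S3 stands between O1 and C2, with a formal positive charge on S3 and a formal negative charge on O1, and C2 bears the isopropyl group. In partner B, C5 is the methylene end and C4 bears the amide group. Two bonds form, C2-C5 and O1-C4, so a five-membered ring closes in which S3 and O1 are neighbours. C2-S3 and C5-C4 each drop to a single bond, and the product is `CC(C)[C@@H]1C[C@@H](C(N)=O)OS1`.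

The forecaster reasoned that C2 would be the nucleophilic end of partner A. It reasoned that C5 would be the electrophilic end of partner B. O1 was thought to be a poorer nucleophile toward C4. The amide group was thought to shield C4 as well. The forecaster expected C2-C5 to be the shorter of the two forming bonds at the saddle point, and it expected O1-C4 to be clearly the longer. The forecaster pictured both bonds still well beyond their final lengths, and it pictured a geometry already substantially pyramidalized. The forecaster concluded that the transition state would be central. The forecaster judged the sulfine a moderately reactive dipole. It reasoned that a single amide group would give the alkene only limited activation. The isopropyl group on C2 should add some cost as well. The forecaster concluded with one figure for the barrier above the complex of the two partners.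

The calculation treats the exo transition state, with the amide carbonyl group s-cis to the C5-C4 double bond, and the reacting atoms form a ring of five atoms. Along this route, the path has a single stage, and the saddle point carries a single imaginary frequency of 398i cm-1. The optimised structure has a C2-C5 distance of 2.08 Å at the transition state, and the forecast of 2.20 Å for C2-C5 was 0.12 Å too long, which counts as a hit. For the bond to oxygen, the same structure has an O1-C4 distance of 2.28 Å; the forecast of 2.40 Å for O1-C4 was 0.12 Å too long, which counts as a hit. The ring of the product then has a C2-C5 distance of 1.54 Å at the product end of the path and an O1-C4 distance of 1.42 Å.

How far have the bonds come at the saddle point? To answer in numbers: the charges are IAO charges and the bond orders are of Wiberg's kind, in the IAO basis, at B3LYP-D3(BJ)/def2-SVP. The two new bonds stand at a C2-C5 bond order of 0.46 at the transition state and an O1-C4 bond order of 0.27, and the bonds of the two old frameworks stand at a C2-S3 bond order of 1.27, a C5-C4 bond order of 1.48 and an S3-O1 bond order of 1.15. C2-C5 has made 46% of its change in bond order, and O1-C4 has made 28% of its change in bond order. On average the two forming bonds stand at 37% of their change in bond order, with a synchronicity of 0.76 at the transition state in the computed structure. Electron density has moved between the partners as well: partner A has taken up 0.05 e of charge at the transition state, and partner B has given up 0.05 e of charge at the transition state. The blind forecast that the transition state would be central does not hold: this is an early transition state.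

The energies come next, and unless something else is named, an energy here is an electronic energy at M06-2X/def2-TZVP on geometries from B3LYP-D3(BJ)/def2-SVP in the gas phase, and a barrier is counted from the complex of the two partners. Closing the ring brings a reaction energy of -31.2 kcal/mol in electronic energy between the minima at the two ends of the path at M06-2X/def2-TZVP//B3LYP-D3(BJ)/def2-SVP in the gas phase. The cost of reaching the saddle point can be split between the partners. The electronic distortion energy of partner A at B3LYP-D3(BJ)/def2-SVP in the gas phase, 14.4 kcal/mol, is larger than that of partner B, 8.1 kcal/mol. The 14.4 kcal/mol of electronic energy to distort partner A, the 8.1 kcal/mol of electronic energy to distort partner B and the electronic interaction energy of -19.6 kcal/mol between them add up to the barrier of 2.9 kcal/mol in electronic energy above the separated molecules at B3LYP-D3(BJ)/def2-SVP in the gas phase. For the climb out of the complex, the calculation arrives at a barrier in electronic energy above the complex of the two partners at M06-2X/def2-TZVP//B3LYP-D3(BJ)/def2-SVP in the gas phase that comes to 21.9 kcal/mol. The blind forecast of 17.5 kcal/mol for the barrier in electronic energy above the complex of the two partners at M06-2X/def2-TZVP//B3LYP-D3(BJ)/def2-SVP in the gas phase was 4.4 kcal/mol too low.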